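On the left, `C[N:7]([C:3](=[O:5])c1cccnc1)[SiH:4](C)C` is an amide whose nitrogen N7 bears a methyl group and a dimethylsilyl group; Si4 of that group carries two methyl groups and one hydrogen besides N7. The carbonyl carbon C3 bears O5 and a pyridine ring, bound through a ring carbon that is separated from the ring nitrogen by one further ring carbon. The reaction as drawn is `C[N:7]([C:3](c1cccnc1)=[O:5])[SiH:4](C)C>>C/[N:7]=[C:3](\c1cccnc1)[O:5][SiH:4](C)C`. The step drawn here, read from left to right, is a 1,3-shift of a silyl group from nitrogen to oxygen. The product, `C/[N:7]=[C:3](/[O:5][SiH:4](C)C)c1cccnc1`, is a silyl imidate, in which C3 stands between an imine nitrogen and a silyl-bearing oxygen. On the product side, Si4-O5 is a new bond, and Si4-N7 is gone. N7-C3, a single bond in the reactant, rises to a double bond. C3-O5, a double bond in the reactant, drops to a single bond. O5 has one neighbour in the reactant, C3, and two in the product, C3 and Si4. N7 has three neighbours in the reactant and two in the product, C3 and the methyl carbon. Reactant and product are isomers, and neither carries a formal charge. The energies are electronic, in the gas phase; a reaction energy is the difference between the reactant and the product, each at its lowest located minimum; both levels are run on one set of geometries, from B3LYP-D3(BJ)/def2-SVP. This step's reaction energy is 1.1 kcal/mol at M06-2X/def2-TZVP and 1.9 kcal/mol at ωB97M-V/def2-TZVP: the reaction energy shifts by +0.8 kcal/mol. For this class (198 counted steps), shifts run from +0.5 kcal/mol to +1.4 kcal/mol in eight cases of ten, with a median of +0.9 kcal/mol; this step is among those counted and lies inside that span. As to a further step of the class, the reaction energy at ωB97M-V/def2-TZVP is estimated as the one at M06-2X/def2-TZVP plus 0.9 kcal/mol; the margin is 0.5 kcal/mol, that span's farthest reach from its median; the margin is on the shift between the two levels alone, not on how accurate either level is. On this step: 1.1 kcal/mol plus 0.9 kcal/mol gives 2.0 kcal/mol; the value computed at ωB97M-V/def2-TZVP is 1.9 kcal/mol; 0.1 kcal/mol apart, inside the margin.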